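`[CH2:4]=[S+:1][O-:3].C/[CH:9]=[CH:5]\C(F)(F)F>>C[C@H:9]1[CH2:4][S:1][O:3][C@H:5]1C(F)(F)F`

`[CH2:4]=[S+:1][O-:3].C/[CH:9]=[CH:5]\c1cccnc1>>C[C@@H:9]1[CH2:4][S:1][O:3][C@@H:5]1c1cccnc1`

Read from left to right, both reactions drawn here are of one class: each is a 1,3-dipolar cycloaddition of a sulfine (a thiocarbonyl oxide) to an alkene.

The dipole is the same in the trifluoromethyl member and the 3-pyridyl member: the sulfine `[CH2:4]=[S+:1][O-:3]`, a chain of three atoms with sulfur S1 in the middle. S1 bears a formal positive charge, is double-bonded to the methylene carbon C4 and is single-bonded to O3, which bears a formal negative charge. The partner in each member is an alkene whose double bond joins C9, which carries a methyl group, to C5. Two new bonds form in both reactions: C4-C9 and O3-C5. C4-S1 drops to a single bond, and C9-C5 drops to a single bond. The drawn structures show no bond that breaks. The one changed group stands on C5, an atom that gains a bond. In the trifluoromethyl member it is a carbon bearing three fluorines; in the 3-pyridyl member it is a pyridine ring whose nitrogen lies two bonds from the attachment carbon. The products are `C[C@H:9]1[CH2:4][S:1][O:3][C@H:5]1C(F)(F)F` and `C[C@@H:9]1[CH2:4][S:1][O:3][C@@H:5]1c1cccnc1`. Each has a saturated five-membered ring of C4, S1, O3, C5 and C9, with sulfur and oxygen bonded to each other, the methyl group on C9 and the changed group on C5.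

Gaps of 1.0 kcal/mol or less are left uncalled; the geometries come from the gas phase for both media; both members' barriers are counted from the separated molecules; electronic energy and the level B3LYP-D3(BJ)/def2-SVP hold for every barrier here.

For the trifluoromethyl member the barrier in the gas phase is 9.7 kcal/mol, for the 3-pyridyl member it is 8.3 kcal/mol; the 3-pyridyl member's is the lower by 1.4 kcal/mol.

In a conductor-like polarizable continuum model of acetonitrile, the trifluoromethyl member has a barrier of 11.0 kcal/mol and the 3-pyridyl member one of 8.9 kcal/mol, a gap of 2.1 kcal/mol with the 3-pyridyl member as the lower.

Going from the gas phase to the conductor-like model of acetonitrile, the barrier of the trifluoromethyl member moves by +1.3 kcal/mol, that of the 3-pyridyl member by +0.6 kcal/mol; the gap, the 3-pyridyl member's barrier less the trifluoromethyl member's, goes from -1.4 kcal/mol to -2.1 kcal/mol: a move of 0.7 kcal/mol.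

For the 436 pairs counted in this class, which 356 reactions make up, barriers move by 2.2 kcal/mol in the median, gaps by 0.7 kcal/mol, each taken without its sign; in eight of ten pairs the gap moves by 1.1 kcal/mol at most; of the 297 pairs whose gap is called in the gas phase, the order is kept in the conductor-like model of acetonitrile by 252, turned round by none and too close to call for 45; this pair is one of those counted.

Turning to a further pair of the class, the gap in the conductor-like model of acetonitrile is usually found within 1.1 kcal/mol of the gap in the gas phase; the barriers themselves move at least twice as far: 2.2 kcal/mol in the median against 0.7 kcal/mol; these numbers leave aside how near the continuum model comes to the truth.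

Worked on this pair: a move of 0.7 kcal/mol, within the 1.1 kcal/mol that eight of ten keep; the 3-pyridyl member has the lower barrier in the gas phase and in the conductor-like model of acetonitrile alike: the order holds.

How often such an estimate holds was counted on some computed cases of the class; for further cases it may hold less often.

Oxidised sulfur needs a larger basis than def2-SVP. The gas-phase barriers are better taken from ωB97M-V/def2-TZVP, which on the same geometries gives 21.5 kcal/mol for the trifluoromethyl member and 20.0 kcal/mol for the 3-pyridyl member.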